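Which bonds change in `C[C@@:5]1([CH:7]=O)[CH:1]=[CH:6][CH:8]=[C:3]1C(F)F>>C[C:5]1=[C:3](C(F)F)[CH:8]=[CH:6][C@H:1]1[CH:7]=O`, and what barrier does the calculation give for this step?

The bond to be made is C7-C1, and the bond to be broken is C7-C5. As drawn, from left to right, this step is a [1,5]-sigmatropic shift of an acyl group around a cyclopentadiene ring. Let us go through it slowly, starting with the reactant. It is built on a five-membered ring of carbon atoms, running C5, C1, C6, C8, C3 and back to C5. C5 is the one ring atom with no ring double bond: it carries a methyl group and a formyl group, whose carbon is C7, and it is the stereocentre as drawn. Its two ring neighbours are C1 and C3. The ring's two double bonds are C1-C6 and C8-C3, joined by the single bond C6-C8. C1, C6 and C8 each carry one hydrogen, and C3 carries a difluoromethyl group.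

The formyl group is the acyl group of this step. C7 keeps its hydrogen and its double bond to oxygen on both sides of the arrow. What changes at C7 is its partner in the ring: C5 gives way to C1, the adjacent ring atom.

The ring's double bonds have to be redrawn as well. C1-C6 drops to a single bond, and C8-C3 drops to a single bond. C5-C3 rises to a double bond, and C6-C8 rises to a double bond.

In the product, C1 is the ring atom with no ring double bond: it bears a hydrogen and the formyl group and is the stereocentre as drawn, while the methyl group on C5 and the difluoromethyl group on C3 now stand at the two ends of one double bond.

Barriers from the reactant at its lowest located minimum, in electronic energy, in the gas phase, on geometries optimised at B3LYP-D3(BJ)/def2-SVP. From B3LYP/def2-SVP to B3LYP-D3(BJ)/def2-SVP this step's barrier goes from 14.0 kcal/mol to 14.7 kcal/mol: by +0.7 kcal/mol. For that change the class's median is +0.4 kcal/mol over 136 steps computed alike; eight of ten lie between -0.3 kcal/mol and +1.2 kcal/mol; this step lies inside that span. The class's median move, +0.4 kcal/mol, is small: what counts on a next step of this class computed alike is the allowance: the barrier at B3LYP/def2-SVP with the median added came within 0.8 kcal/mol of the barrier at B3LYP-D3(BJ)/def2-SVP in eight of ten or more of these steps. On this step itself 14.0 kcal/mol with the median added gives 14.4 kcal/mol, 0.3 kcal/mol from the 14.7 kcal/mol at B3LYP-D3(BJ)/def2-SVP: within that allowance; without the median added the miss is 0.7 kcal/mol; this step is itself among the 136 steps counted.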